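`N#CC[N:4]=[N+:6]=[N-:9].C/[CH:7]=[CH:3]/C#N`

Look with me at the ring in which the bonds change: at the saddle point the reacting atoms N4, N6, N9, C3 and C7 form a ring of five atoms. Where do these atoms come from? Three of them are the nitrogen chain of `N#CC[N:4]=[N+:6]=[N-:9]`, whose N4 carries a methylene group with a cyano group at its end. The other two are the alkene carbons of `C/[CH:7]=[CH:3]/C#N`, where C7 bears the methyl group and C3 bears the cyano group. The whole step is `N#CC[N:4]=[N+:6]=[N-:9].C/[CH:7]=[CH:3]/C#N>>C[C@@H:7]1[N:4](CC#N)[N:6]=[N:9][C@H:3]1C#N`.

Which bonds must be made? Read it off the drawing. N4-C7 forms, and N9-C3 forms, and these two new bonds close the ring of the product `C[C@H:7]1[C@H:3](C#N)[N:9]=[N:6][N:4]1CC#N`. Inside the alkene, C7-C3 drops to a single bond. Inside the nitrogen chain, N4-N6 drops to a single bond as well. You see that the methyl group and the ring cyano group end up on neighbouring ring carbons, and that the nitrogen next to the methyl-bearing carbon is the one with the side chain.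

Now to the energies, and you need a convention before any of them: energies are given in electronic energy at B3LYP-D3(BJ)/def2-SVP in the gas phase, unless something else is named, and a barrier is counted from the separated molecules. The saddle point and the minima on both sides were optimised at B3LYP-D3(BJ)/def2-SVP, and every other level is a single point on those structures.

What is open, then? How high is the barrier at each of the other levels? By how much does each of them differ from the value at the geometry's own level? And what does each level give for the reaction energy?

Take the barriers one level after another: with the saddle point and the minima on both sides kept as optimised at B3LYP-D3(BJ)/def2-SVP, the barrier in electronic energy above the separated molecules in the gas phase comes to 13.0 kcal/mol at B3LYP-D3(BJ)/def2-SVP, 12.2 kcal/mol at B3LYP-D3(BJ)/6-31G(d), 17.2 kcal/mol at B3LYP-D3(BJ)/def2-TZVP, 21.3 kcal/mol at M06-2X/def2-TZVP and 16.7 kcal/mol at ωB97X-D/def2-SVP.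

The reaction energies deserve a paragraph of their own. For the geometry's own level the calculation finds a reaction energy in electronic energy between the separate, relaxed molecules of the two sides at B3LYP-D3(BJ)/def2-SVP in the gas phase that comes to -23.4 kcal/mol. Next you have a reaction energy in electronic energy between the separate, relaxed molecules of the two sides at B3LYP-D3(BJ)/6-31G(d)//B3LYP-D3(BJ)/def2-SVP in the gas phase that comes to -24.7 kcal/mol. Then comes a reaction energy in electronic energy between the separate, relaxed molecules of the two sides at B3LYP-D3(BJ)/def2-TZVP//B3LYP-D3(BJ)/def2-SVP in the gas phase that comes to -17.0 kcal/mol. With the next name in the row you meet a reaction energy in electronic energy between the separate, relaxed molecules of the two sides at M06-2X/def2-TZVP//B3LYP-D3(BJ)/def2-SVP in the gas phase that comes to -23.6 kcal/mol. The remaining entry is a reaction energy in electronic energy between the separate, relaxed molecules of the two sides at ωB97X-D/def2-SVP//B3LYP-D3(BJ)/def2-SVP in the gas phase that comes to -30.4 kcal/mol.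

How do the barriers stand against the geometry's own level? Keep the same order of names. In electronic energy in the gas phase, the change from B3LYP-D3(BJ)/def2-SVP to B3LYP-D3(BJ)/6-31G(d)//B3LYP-D3(BJ)/def2-SVP moves the barrier, counted from the separated molecules, by 0.8 kcal/mol, which counts as about the same. In electronic energy in the gas phase, the change from B3LYP-D3(BJ)/def2-SVP to B3LYP-D3(BJ)/def2-TZVP//B3LYP-D3(BJ)/def2-SVP raises the barrier, counted from the separated molecules, by 4.2 kcal/mol. In electronic energy in the gas phase, the change from B3LYP-D3(BJ)/def2-SVP to M06-2X/def2-TZVP//B3LYP-D3(BJ)/def2-SVP raises the barrier, counted from the separated molecules, by 8.3 kcal/mol. In electronic energy in the gas phase, the change from B3LYP-D3(BJ)/def2-SVP to ωB97X-D/def2-SVP//B3LYP-D3(BJ)/def2-SVP raises the barrier, counted from the separated molecules, by 3.7 kcal/mol.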